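`COC(=O)CC[C:4]1([Cl:6])[N:2]=[N:7]1>>COC(=O)CC[C:4][Cl:6].[N:2]#[N:7]`

`FC(F)(F)OC[C:4]1([Cl:6])[N:2]=[N:7]1>>FC(F)(F)OC[C:4][Cl:6].[N:2]#[N:7]`

The two reactions shown share their class: either one, taken from left to right as drawn, is a loss of dinitrogen from a diazirine to a carbene.

Same in both members: the left-hand side is one molecule, with a three-membered ring of one carbon and two nitrogens, the nitrogens joined by a double bond. The ring carbon bears a chlorine and a methylene group. For labels: the ring carbon is C4, the nitrogens are N2 and N7, the chlorine is Cl6. The right-hand side is two molecules: dinitrogen, made of N2 and N7, and the carbene, in which C4 has two neighbours, Cl6 and the methylene carbon.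

Two bonds are gone on the right, C4-N2 and C4-N7, and the ring is gone with them. No pair of atoms that was unbonded on the left is bonded on the right. What the right-hand side has in addition is a third bond between the nitrogens: N2-N7 is drawn double on the left and triple on the right.

The one changed group sits on the methylene carbon, on both sides of each reaction. In the (methoxycarbonyl)methyl member it is a (methoxycarbonyl)methyl group, joined through its own methylene carbon. In the trifluoromethoxy member it is a trifluoromethoxy group, joined through its oxygen. In both, the methylene carbon stands between the group and C4.

The four numbers rest on the structures optimised at B3LYP-D3(BJ)/def2-SVP; reaction energies are ranked with their signs, the more negative being the lower, and not ranked at 1.0 kcal/mol or less apart; one definition serves both members: right-hand side less left-hand side, taken between the separate, relaxed molecules of the two sides; only the level changes; the reaction energies stay electronic and in the gas phase.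

At B3LYP/def2-SVP, 11.3 kcal/mol is computed as the reaction energy of the (methoxycarbonyl)methyl member, 8.8 kcal/mol as that of the trifluoromethoxy member; the two differ by 2.5 kcal/mol, with the trifluoromethoxy member the lower.

The (methoxycarbonyl)methyl member has a reaction energy of 14.1 kcal/mol at B3LYP-D3(BJ)/def2-SVP, the trifluoromethoxy member one of 11.7 kcal/mol, so that the trifluoromethoxy member lies 2.4 kcal/mol lower.

The difference, the trifluoromethoxy member's reaction energy less the (methoxycarbonyl)methyl member's, is what a formal exchange would cost or give: the trifluoromethoxy member's reaction forwards together with the (methoxycarbonyl)methyl member's backwards.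

Putting B3LYP-D3(BJ)/def2-SVP in place of B3LYP/def2-SVP shifts the (methoxycarbonyl)methyl member's reaction energy by +2.8 kcal/mol and the trifluoromethoxy member's by +2.9 kcal/mol; the difference between the two changes by 0.1 kcal/mol, from -2.5 kcal/mol to -2.4 kcal/mol.

For this class the count runs over 102 pairs, which draw on 78 reactions: one reaction energy shifts by 2.9 kcal/mol and a pair's difference by 0.4 kcal/mol (median sizes); in eight pairs out of ten the difference changes by 1.3 kcal/mol at most; for the 71 pairs that can be ranked at B3LYP/def2-SVP, the ranking at B3LYP-D3(BJ)/def2-SVP is the same in 55, reversed in 1 and too close to call in 15; that count includes this pair.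

For one more pair from the class, the difference at B3LYP/def2-SVP serves as the estimate at B3LYP-D3(BJ)/def2-SVP, to within 1.3 kcal/mol eight times out of ten; of the 71 ranked pairs the ranking survives in 55; single reaction energies are shifted at least twice as much, 2.9 kcal/mol against 0.4 kcal/mol in the median; what is measured is the change of level, not the error of either level.

The rule, applied to this pair, misses by 0.1 kcal/mol, within the 1.3 kcal/mol allowed; the trifluoromethoxy member stays the lower member, at B3LYP/def2-SVP and at B3LYP-D3(BJ)/def2-SVP.

How often such an estimate holds was counted on some computed cases of the class; for further cases it may hold less often.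

The reaction energies are better taken from ωB97M-V/def2-TZVP, which on the same geometries gives +8.2 kcal/mol for the (methoxycarbonyl)methyl member and +5.5 kcal/mol for the trifluoromethoxy member.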